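In `CC(C)(C)[N:2]=[N+:9]=[N-:5].C[C:7]#[C:3]Br>>CC(C)(C)[n:2]1[n:9][n:5][c:7](C)[c:3]1Br` two bonds have to be made, N2-C3 and N5-C7, and none has to be broken. As drawn, from left to right, this step is a 1,3-dipolar cycloaddition of an azide to an alkyne. One partner is tert-butyl azide, a chain of three nitrogens: N2 carries the tert-butyl group and is drawn with a double bond to N9, N9 bears the formal positive charge and a double bond to N5, and N5, at the chain end, bears the formal negative charge. The other partner is bromopropyne, whose triple bond C3-C7 has bromine on C3 and a methyl group on C7. The new bond N2-C3 joins the nitrogen bearing the tert-butyl group to the bromine-bearing carbon, and the new bond N5-C7 joins the negatively charged chain end to the methyl-bearing carbon. The product is a triazole, a ring of five atoms: three nitrogens in a row and two carbons, with no formal charge on any atom. C3-C7, N2-N9 and N9-N5 are the three remaining bonds of that ring. The bromine on C3 and the tert-butyl group on N2 stand on neighbouring ring atoms, and the methyl group on C7 has N5 as its ring neighbour. No structure was relaxed in a solvent model: each such model acts on the gas-phase geometries as they are; the level is B3LYP-D3(BJ)/def2-SVP throughout, and the kind of energy is electronic; the zero of every barrier is the separated molecules. For this step a barrier of 18.4 kcal/mol in a conductor-like polarizable continuum model of acetonitrile stands beside one of 17.6 kcal/mol in the SMD (solvation model based on density) continuum model of acetonitrile, and the shift is -0.8 kcal/mol. Across the 465 steps counted in this class, eight of ten shifts lie from -1.3 kcal/mol to -0.8 kcal/mol, around a median of -1.1 kcal/mol; this step belongs to those counted and lies at the upper edge of that span. With a further step of the class in view, the barrier in the SMD model of acetonitrile is estimated as the one in the conductor-like model of acetonitrile less 1.1 kcal/mol, in most cases within 0.3 kcal/mol (so far does the span reach from its median); that margin is on the change of model alone. On the present step 18.4 kcal/mol less 1.1 kcal/mol comes out at 17.3 kcal/mol; the calculation in the SMD model of acetonitrile gives 17.6 kcal/mol, a distance of 0.3 kcal/mol, inside the margin; with nothing taken off the gap would be 0.8 kcal/mol.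

How often such an estimate holds was counted on some computed cases of the class; for further cases it may hold less often.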